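The question gives this structure: `O=[N+]([O-])c1cn[c:2]([S:8][c:4]2[n:3](-[c:1]3[cH:5]ccc4ccc[cH:7][c:6]43)[c:12]([OH:11])n[n:9]2)s1`. Begin at the nitro group, the far end of the drawing. It sits on a five-membered ring holding one sulfur and one nitrogen, and C2 of that ring, the carbon between those two ring atoms, bears the sulfide link S8. S8 leads on to C4 of a second five-membered ring, this one holding three nitrogens, among them N3 and N9. From N3 a single bond runs to C1 of a naphthalene unit, and N3-C1 is the moving part. No bond forms or breaks, and the start and the end are drawn alike. What happens here is a turn about the bond linking two aromatic rings, through the plane. Around N3-C1, C12 bears a hydroxy group, C4 bears a sulfur substituent, C5 bears a hydrogen and C6 belongs to a fused ring. The neural network potential OrbMol v2 supplied the structures and energies. In the flat form C4 lines up with C5, and C12 with C6.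

The forecaster saw that both positions flanking N3 were substituted, and took H5 as small but H7 as a peri hydrogen pointing at the group on its side. The forecaster reasoned that the rings would sit not quite square at the start, since no conjugation across the bond could outweigh these contacts and the two substituents were unequal. The flat passage, the forecaster judged, sent the smaller oxygen past H7, the tightest spot, and the larger sulfur past H5, the easier pairing. Relief was looked for in the wide exterior angles of the five-membered ring, in bending at N3 and C1, in buckling of the naphthalene, and in the sulfide swinging its far ring out of the plane. The hydroxy hydrogen was also judged free to point away, and the conjugation gained in the flat form was thought minor. The forecaster therefore called this a hindered biaryl-type axis with ortho-like contacts, softened by the geometry of the five-membered ring, and committed to a figure for the barrier.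

Turn now to the calculation, and take the geometry first. The twist of one ring against the other moves from about 80° through 5° in the transition structure to about 75°. The guess of 80° for the twist at the start met the computed value. At the saddle point the torsion angle C4-N3-C1-C6 comes to 173°. The potential was fitted to ωB97M-V with def2-TZVPD. N3-C1 moves from 1.43 Å at the start to 1.45 Å in the transition structure and to 1.43 Å at the end. Two contacts mark the passage, one on each side of N3-C1. Where C4 passes C5, the nearest approach is S8···H5 at 2.17 Å. At the saddle point, where C12 meets C6, O11···H7 is down to 2.00 Å. Now look away from the axis, to the sulfide link between the two five-membered rings. At the transition state the torsion angle C2-S8-C4-N9 comes to 9°, and a turn about S8-C4 comes with the motion.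

Energy comes last in this answer. Values are gas-phase electronic energy, counted from the first minimum. The path from the start to the saddle point carries a barrier of 27.4 kcal/mol. The path was traced from one initial conformer. The guess for the barrier, 20.0 kcal/mol, ended up 7.4 kcal/mol too low. The step ends 1.8 kcal/mol above its start, which leaves a return barrier of 25.6 kcal/mol. The passage with C4 facing C6 was not computed.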